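Bonds to make and break in `[H]/N=C(\C=O)O[C:9](=C)[N+:5]#[C-:4]>>[H]/N=C(\C=O)O[C:9](=C)[C:4]#[N:5]`: C9-C4 made, C9-N5 broken. Sorted by what happens to the bonds, this step stands with steps that start from one molecule, from a public data set, recomputed alike, in which likewise a carbon-carbon bond forms and a carbon-nitrogen bond breaks. The sorting looks at the changing bonds and at which of them share an atom, at nothing beyond in the molecule; the members hold up to 10 non-hydrogen atoms.

Note for later, reactant first: `[H]/N=C(\C=O)O[C:9](=C)[N+:5]#[C-:4]` is an open-chain isocyanide, with the isocyano group on a vinyl carbon. C9 bears three neighbours as drawn: a methylene end through a double bond, an oxygen through a single bond, and N5 through a single bond. That oxygen leads on to an imine carbon, which carries an imine nitrogen with its hydrogen and also a formyl group. N5 and C4 share a triple bond. N5 has the formal plus charge, C4 has the formal minus charge, and C4 has no other neighbour. C9 is the one carbon at both changes: C9-N5 is lost and C9-C4 forms, in the same step. At the saddle point C9, N5 and C4 are the three atoms of a ring. The product, `[H]/N=C(\C=O)O[C:9](=C)[C:4]#[N:5]`, is a nitrile and an isomer of the reactant: what is new is the cyano group held on C9 through C4, with N5 as its terminal atom and no formal charges left in the molecule.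

The geometries come from B3LYP-D3(BJ)/def2-SVP; the barriers, electronic energies in the gas phase, count from the minimum at the reactant end of the path. At M06-2X/def2-TZVP this step's barrier is 37.0 kcal/mol, at ωB97M-V/def2-TZVP 36.2 kcal/mol: a move by -0.8 kcal/mol. Of its class 155 steps are computed alike: for them that move has a median of -0.4 kcal/mol, and eight of ten lie between -1.3 kcal/mol and +1.2 kcal/mol: this step lies inside that span. In the median the class hardly moves, by -0.4 kcal/mol: what matters is the allowance; what carries over to a next step computed alike is the barrier at M06-2X/def2-TZVP plus the class's median, with an allowance of 1.6 kcal/mol, as an estimate of the barrier at ωB97M-V/def2-TZVP: in the class itself that held for eight of ten or more of the steps. With nothing added this step's barriers at M06-2X/def2-TZVP and at ωB97M-V/def2-TZVP lie 0.8 kcal/mol apart; with the median added the sum reads 36.6 kcal/mol and misses by 0.4 kcal/mol: within the allowance. The 155 steps counted include this step.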